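How high is the barrier of this step, when one and the same saddle point can be quoted as several different numbers?

Let us start with what is drawn, and take it slowly: `FC(F)(F)c1ccc(/[N:1]=[CH:9]/[CH:3]=[CH:6]\[CH3:8])cc1>>FC(F)(F)c1ccc([NH:1]/[CH:9]=[CH:3]\[CH:6]=[CH2:8])cc1`. N1 carries a benzene ring with the trifluoromethyl group on the opposite ring carbon, and N1 is double-bonded to C9. C9 is joined to C3, C3 is double-bonded to C6, and C6 bears the methyl carbon C8, which carries H8. So the hydrogen has to travel from one end of the chain to the other. H8-C8 breaks and H8-N1 forms. In the drawing, C9-N1 and C6-C3 each drop to a single bond, while C3-C9 and C8-C6 each rise to a double bond.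

As drawn, from left to right, this step is a [1,5] sigmatropic shift of hydrogen from a methyl group, cis to the imine carbon and facing the lone pair of nitrogen, to the nitrogen of a 1-azadiene, giving a dienamine.

Before any number, think about what the structures alone suggest. The forecaster reasoned that H8-C8 must stretch well out of its framework to let the new bond to nitrogen take over. It thought the hydrogen was too weakly acidic to make this easy. The nitrogen end should help somewhat, with the ring taking up the negative character developing there. The forecaster expected a barrier a little below that of a pure hydrocarbon analogue. It judged that trading the carbon-nitrogen double bond for a further carbon-carbon double bond would be slightly uphill. The extended conjugation of the product should repay that only in part, so the product should lie above the reactant.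

Now for the numbers, and first the convention they share. The level is ωB97M-V/def2-TZVP//B3LYP-D3(BJ)/def2-SVP in the gas phase, the energies are given in electronic energy and a barrier is counted from the reactant at its lowest located minimum, unless something else is named.

The bare electronic climb is the natural place to begin, and the calculation gives a barrier that comes to 28.6 kcal/mol in electronic energy above the reactant at its lowest located minimum at ωB97M-V/def2-TZVP//B3LYP-D3(BJ)/def2-SVP in the gas phase. The blind forecast of 32.0 kcal/mol for the barrier in electronic energy above the reactant at its lowest located minimum at ωB97M-V/def2-TZVP//B3LYP-D3(BJ)/def2-SVP in the gas phase proved 3.4 kcal/mol too high.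

Keep in mind that every figure from here on belongs to that same saddle point. The first rung of the ladder is a barrier that comes to 25.9 kcal/mol in electronic energy with zero-point energy above the reactant at its lowest located minimum at ωB97M-V/def2-TZVP//B3LYP-D3(BJ)/def2-SVP in the gas phase.

The enthalpy of activation is the heat content of the saddle point minus that of the reactant, with thermal motion and the pressure-volume term included. For this step we find a barrier that comes to 25.1 kcal/mol in enthalpy above the reactant at its lowest located minimum at ωB97M-V/def2-TZVP//B3LYP-D3(BJ)/def2-SVP in the gas phase.

The next rung is a barrier that comes to 27.4 kcal/mol in free energy (harmonic, 1 atm) above the reactant at its lowest located minimum at ωB97M-V/def2-TZVP//B3LYP-D3(BJ)/def2-SVP in the gas phase. Treating the low modes separately brings us to a barrier that comes to 26.9 kcal/mol in free energy (low modes after Grimme, 1 atm) above the reactant at its lowest located minimum at ωB97M-V/def2-TZVP//B3LYP-D3(BJ)/def2-SVP in the gas phase. A switch of standard state gives a barrier that comes to 27.4 kcal/mol in free energy (harmonic, 1 M) above the reactant at its lowest located minimum at ωB97M-V/def2-TZVP//B3LYP-D3(BJ)/def2-SVP in the gas phase. The same switch, applied to the low-mode treatment, gives a barrier that comes to 26.9 kcal/mol in free energy (low modes after Grimme, 1 M) above the reactant at its lowest located minimum at ωB97M-V/def2-TZVP//B3LYP-D3(BJ)/def2-SVP in the gas phase.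

That leaves the question of where the step leads. The step ends at a 0.1 kcal/mol reaction energy in electronic energy between the reactant and the product, each at its lowest located minimum at ωB97M-V/def2-TZVP//B3LYP-D3(BJ)/def2-SVP in the gas phase. The blind forecast of 3.0 kcal/mol for the reaction energy in electronic energy between the reactant and the product, each at its lowest located minimum at ωB97M-V/def2-TZVP//B3LYP-D3(BJ)/def2-SVP in the gas phase proved 2.9 kcal/mol too high. A second answer lies in a 1.2 kcal/mol reaction energy in electronic energy between the minima at the two ends of the path at ωB97M-V/def2-TZVP//B3LYP-D3(BJ)/def2-SVP in the gas phase. A third answer stands in a -0.4 kcal/mol reaction energy in electronic energy between the minima at the two ends of the path at B3LYP-D3(BJ)/def2-SVP in the gas phase.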